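The drawing comes first: `c1(ccc(C(=O)N[C@@H](CC(O)=O)C(N[C@H](CO)C(=O)OC)=O)cc1)-[c:5]1[n:10][n:3][c:1]([n:6][n:4]1)C.O([CH:8]=[CH2:7])C>>C([C@H](NC(=O)[C@@H](NC(c1ccc(cc1)[C@@:5]12[N:10]=[N:3][C@:1](C)([N:6]=[N:4]2)[C@H:8]([CH2:7]1)OC)=O)CC(O)=O)CO)(=O)OC`.

In kind, the step is a cycloaddition of an alkene to a tetrazine, as far as the bicycle that still holds nitrogen.

On the left stands a six-membered ring of two carbons and four nitrogens: C5, N10, N3, C1, N6 and N4, in ring order. C5 carries a benzene ring, whose para position holds an amide that joins a dipeptide methyl ester. C1 carries a methyl group. The partner is a small alkene: C8 bears the methoxy group, and C7 is the bare methylene end. In the product C5 is bonded to C7 and C1 to C8, so two bonds form and a bridged bicycle appears. There C7-C8 is a single bond, N10-N3 and N6-N4 are drawn as double bonds, and C5-N10, C5-N4, N3-C1 and C1-N6 are all single.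

The forecaster saw the structures, the changing bonds, the method and the questions, and no number. The forecaster reasoned that the ring would act as the electron-poor diene through C1 and C5, with the enol ether as the electron-rich dienophile. The forecaster expected the methoxy group to push electron density onto C7, and it reasoned that this methylene should attack as the nucleophilic end. The forecaster judged C5 to be the more electrophilic ring carbon because its aryl ring should spread developing charge. The forecaster thought that C1 would be less electrophilic under its donating methyl group and would have to bond to the substituted C8. The forecaster therefore expected C5-C7 to be the shorter of the two forming bonds at the saddle point. The forecaster also expected an early transition state because forming two sigma bonds should drive the step strongly.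

For the barrier, the forecaster reasoned that the methyl and aryl groups should slightly reduce the electrophilicity of the ring. The forecaster expected the donor on the alkene to help, and it judged that distortion of the ring and the alkene would be the main cost. The forecaster also thought that electronic energy would leave out the entropic penalty, and that dispersion between the partners would lower the energy further.

Both energies and geometries were computed with the neural network potential OrbMol v2. The potential mimics ωB97M-V/def2-TZVPD. A small network trained on similar steps at the potential's target DFT level corrected both geometries and energies.

Barriers count from the separated molecules, in gas-phase electronic energy.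

The step as drawn comes with a -19.7 kcal/mol reaction energy between the separate, relaxed molecules of the two sides. For the climb itself, the reactants face a 15.2 kcal/mol barrier. The blind guess of 11.0 kcal/mol for the barrier came out 4.2 kcal/mol too low. One starting conformer lies behind the barrier.

GFN2-xTB yielded both the charges and the Wiberg bond orders. The two forming bonds carry a C5-C7 bond order of 0.42 in the transition structure and a C1-C8 bond order of 0.23. The link between the two alkene carbons shows a C7-C8 bond order of 1.44. Around C5 the ring has a C5-N10 bond order of 1.19 and a C5-N4 bond order of 1.16. Around C1 it has an N3-C1 bond order of 1.25 and a C1-N6 bond order of 1.25. The two nitrogen pairs come in at an N10-N3 bond order of 1.54 and an N6-N4 bond order of 1.56.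

Distances come last, bond by bond. The product carries a C5-C7 distance of 1.55 Å at the end of the path, and the calculated geometry also has a C5-C7 distance of 1.98 Å at the saddle. The guess of 2.10 Å for C5-C7 lay 0.12 Å too long. The other new bond has C1-C8 measuring 1.56 Å at the product end of the path, and beside it stands a C1-C8 distance of 2.28 Å in the transition structure. The guess of 2.40 Å for C1-C8 proved 0.12 Å too long.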